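Question: how does the step `N[N:6]([OH:8])[CH2:3][NH2:5]>>N[N:6]([NH2:5])[CH2:3][OH:8]` run along its path, where does its transition state lie, and how high is the barrier?

Start from the structures as drawn. In the reactant `[NH2:5][CH2:3][N:6](N)[OH:8]` the nitrogen N6 carries three groups: an amino group that takes no part, the hydroxyl group with oxygen O8, and the methylene carbon C3. C3 in turn carries the amino nitrogen N5. In the product `N[N:6]([NH2:5])[CH2:3][OH:8]` the two groups have changed places: the hydroxyl oxygen stands on the carbon and N5 stands on N6. The link between C3 and N6 is there on both sides of the arrow. Four bonds change. N6-O8 breaks and C3-N5 breaks; N6-N5 forms and C3-O8 forms. The reacting atoms N6, O8, C3 and N5 form a ring of four atoms at the transition state.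

What would one expect from the structures alone? The forecaster reasoned that N6-O8 should be the weakest bond of the reactant. It pictured the lone pair of N5 pushing toward N6 as the oxygen leaves, so that the nitrogen side would move at the start. The carbon side was expected to move only afterwards, so the forecaster concluded that the path would run in two stages over one saddle. On the carbon side the forecaster argued that C3-N5 should lengthen before C3-O8 closes, because N6 could support a carbon that is short of electrons. The forecaster judged that the transition state would be central. The forecaster thought that help from the neighbouring amino group should keep the cost of parting nitrogen and oxygen within bounds, and its guessed barrier followed from that.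

Now the path itself, from the reactant end to the product end. Two conventions come in here. For the energies, unless something else is named, an energy here is an electronic energy at B3LYP-D3(BJ)/def2-SVP in the gas phase, and a barrier is counted from the minimum at the reactant end of the path. For the bonds, by bond order is meant the Wiberg bond order in the IAO basis, by charge the IAO charge.

The place to look at the start of the stretch is the four-atom ring, with its two old bonds and its two open distances: 2% into the stretch of the path in which the bonds change, the electronic energy at B3LYP-D3(BJ)/def2-SVP in the gas phase stands at 15.3 kcal/mol above the minimum at the reactant end of the path; N6-N5 is 2.42 Å long (bond order 0.06), C3-O8 is 2.29 Å long (0.02), C3-N5 is 1.43 Å long (1.05), N6-O8 is 1.77 Å long (0.74).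

Next, the question of sequence among the four bonds. On the nitrogen side, along the path N6-N5 lags behind N6-O8. For the oxygen, which gives up one partner and takes another, along the path C3-O8 lags behind N6-O8. As to the two bonds at carbon, the blind forecast that C3-N5 would change before C3-O8 along the path stays open: the calculation does not settle it. On the number of stages: the forecast that the path would run in two stages does not hold: the path has a single stage.

Where does the top of the path lie? The transition state comes at 52% of the stretch of the path in which the bonds change. The blind forecast that the transition state would be central holds: judged by how far the bond changes have come, the transition state is central.

How high is that top? The path's own profile has a barrier in electronic energy above the minimum at the reactant end of the path at B3LYP-D3(BJ)/def2-SVP in the gas phase that comes to 74.7 kcal/mol. A single-point energy on the same geometries yields a barrier in electronic energy above the minimum at the reactant end of the path at ωB97M-V/def2-TZVP//B3LYP-D3(BJ)/def2-SVP in the gas phase that comes to 78.5 kcal/mol. Set against the computed height, the blind forecast of 30.0 kcal/mol for the barrier in electronic energy above the minimum at the reactant end of the path at B3LYP-D3(BJ)/def2-SVP in the gas phase came out 44.7 kcal/mol too low.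

What remains is the product end of the stretch, where the same four distances can be looked at once more, now with oxygen at the carbon and N5 at N6: 98% into the stretch of the path in which the bonds change, the electronic energy at B3LYP-D3(BJ)/def2-SVP in the gas phase stands at 19.1 kcal/mol above the minimum at the reactant end of the path; N6-N5 is 1.77 Å long (bond order 0.84), C3-O8 is 1.39 Å long (0.98), C3-N5 is 2.27 Å long (0.03), N6-O8 is 2.35 Å long (0.05).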